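How high is the barrier of this step, and how far does that number differ from one level of theory to the next?

In `CC1(C)[CH:8]=[CH:2][CH:4]=[CH:5]1.C[C:1](c1ccccc1)=[S:6]>>CC1(C)[C@@H:8]2[CH:2]=[CH:4][C@H:5]1[S:6][C@@:1]2(C)c1ccccc1` two bonds have to be made, C8-C1 and C5-S6, and the old double bonds have to give way. Look at where the atoms stand. C8 and C5 are the two ends of the diene in the five-membered ring, and both are bonded to the ring carbon that carries the two methyl groups. C1 is the thiocarbonyl carbon, with a methyl group and a phenyl group on it, and S6 is its sulfur. C1-S6 drops to a single bond. Read along the diene: C8-C2 drops to a single bond, C4-C5 drops to a single bond, and C2-C4 rises to a double bond. In the product, C8, C2, C4, C5, S6 and C1 make up a six-membered ring, and the carbon with the two methyl groups bridges C8 and C5. The step drawn here, read from left to right, is a hetero-Diels-Alder reaction of a diene with a thiocarbonyl compound.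

Between the two sides lies a saddle point, where the reacting atoms form a ring of six atoms; the calculation finds it endo, with phenyl as the reference group. This saddle point and the minima on both sides were optimised at B3LYP-D3(BJ)/def2-SVP in the gas phase, and that is the geometry's own level. Every other level here is a single point on those structures. How high is the saddle point at the geometry's own level? What do the other levels give on those structures, and how far does each value lie from the reference?

What follows is electronic energy at B3LYP-D3(BJ)/def2-SVP in the gas phase, with each barrier counted from the separated molecules, wherever nothing else is named. The calculation gives a barrier of 8.6 kcal/mol at B3LYP-D3(BJ)/def2-SVP in the gas phase, in electronic energy, above the separated molecules. For the step from end to end it finds a -18.6 kcal/mol reaction energy at B3LYP-D3(BJ)/def2-SVP in the gas phase, in electronic energy, between the separate, relaxed molecules of the two sides.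

Now change the basis set alone. This single point yields a barrier of 9.5 kcal/mol at B3LYP-D3(BJ)/6-31G(d)//B3LYP-D3(BJ)/def2-SVP in the gas phase, in electronic energy, above the separated molecules. Across the step it comes with a -17.2 kcal/mol reaction energy at B3LYP-D3(BJ)/6-31G(d)//B3LYP-D3(BJ)/def2-SVP in the gas phase, in electronic energy, between the separate, relaxed molecules of the two sides. With B3LYP-D3(BJ)/def2-SVP as the reference, B3LYP-D3(BJ)/6-31G(d)//B3LYP-D3(BJ)/def2-SVP moves the barrier, counted from the separated molecules, by no more than 0.9 kcal/mol, in electronic energy in the gas phase: the two values count as about the same.

Keep that basis set and change the functional. On the same structures we now have a barrier of 11.7 kcal/mol at M06-2X/6-31G(d)//B3LYP-D3(BJ)/def2-SVP in the gas phase, in electronic energy, above the separated molecules. Across the step there is a -22.1 kcal/mol reaction energy at M06-2X/6-31G(d)//B3LYP-D3(BJ)/def2-SVP in the gas phase, in electronic energy, between the separate, relaxed molecules of the two sides. With B3LYP-D3(BJ)/def2-SVP as the reference, M06-2X/6-31G(d)//B3LYP-D3(BJ)/def2-SVP gives a barrier, counted from the separated molecules, that is 3.1 kcal/mol higher, in electronic energy in the gas phase.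

The remaining level differs from the reference in both functional and basis set. This single point yields a barrier of 17.6 kcal/mol at ωB97X-D/def2-TZVP//B3LYP-D3(BJ)/def2-SVP in the gas phase, in electronic energy, above the separated molecules. Across the step it comes with a -18.2 kcal/mol reaction energy at ωB97X-D/def2-TZVP//B3LYP-D3(BJ)/def2-SVP in the gas phase, in electronic energy, between the separate, relaxed molecules of the two sides. With B3LYP-D3(BJ)/def2-SVP as the reference, ωB97X-D/def2-TZVP//B3LYP-D3(BJ)/def2-SVP gives a barrier, counted from the separated molecules, that is 9.0 kcal/mol higher, in electronic energy in the gas phase.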